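Look first at the two reactants as drawn, `C=C/[CH:1]=[CH:3]\[CH:2]=[CH:5]/[CH2:9]c1ccc(F)cc1` and `C=C/[CH:1]=[CH:3]\[CH:2]=[CH:5]/[CH2:9]C(OC)OC`. What sits on the reacting atoms? C9 carries H9 and the group that varies: a 4-fluorophenyl group in one member, a dimethoxymethyl group in the other. At the other end, C1 carries a vinyl group in both. Between them lie C5, C2 and C3, each with one hydrogen.

You can also read off what has to happen. H9-C9 breaks and H9-C1 forms, so H9 moves from C9 to C1. C9-C5 and C2-C3 rise to a double bond, while C5-C2 and C3-C1 drop to a single bond. So the one change stands directly on an atom that loses a bond.

What would you expect from that alone? The forecaster reasoned that the ring of the 4-fluorophenyl group could conjugate with the p orbital developing on C9. It also expected conjugation with the new C9-C5 double bond in the product to be felt in part at the transition state. The forecaster thought the saturated dimethoxymethyl group would offer only weak relief at C9. The forecaster concluded that the 4-fluorophenyl member would have the lower barrier, and it guessed a size for the gap.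

Barriers are counted from the reactant at its lowest located minimum; unless something else is named they are given in electronic energy, in the gas phase, at ωB97M-V/def2-TZVP//B3LYP-D3(BJ)/def2-SVP. Take the ordering of the two members: the blind forecast that the 4-fluorophenyl member would have the lower barrier holds: the barrier in electronic energy above the reactant at its lowest located minimum at ωB97M-V/def2-TZVP//B3LYP-D3(BJ)/def2-SVP in the gas phase for the 4-fluorophenyl member, 39.0 kcal/mol, is lower than that for the dimethoxymethyl member, 41.5 kcal/mol. The blind forecast of 2.5 kcal/mol for the gap by which the 4-fluorophenyl member would lie below the other, both barriers taken in electronic energy above the reactant at its lowest located minimum at ωB97M-V/def2-TZVP//B3LYP-D3(BJ)/def2-SVP in the gas phase, came out exactly right, which counts as a hit. In the calculation itself, the barrier in electronic energy above the reactant at its lowest located minimum at ωB97M-V/def2-TZVP//B3LYP-D3(BJ)/def2-SVP in the gas phase of the dimethoxymethyl member lies 2.5 kcal/mol above that of the 4-fluorophenyl member.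

Now open up the two transition states. What is there to compare? Bond orders are Wiberg bond orders in the IAO basis and charges are IAO charges, at B3LYP-D3(BJ)/def2-SVP. The varied group stands on C9. The next bond to ask about is H9-C9, the one that C9 gives up, and then H9-C1, the one that forms at the other end. You will want the charges on H9, C9 and C1 as well. Side by side, the two members are about the same in the share of its change in bond order that H9-C1 has made, the share of its change in bond order that H9-C9 has made, the charge on H9, the charge on C9 and the charge on C1, all at the transition state. Within the dimethoxymethyl member, you can set the two bonds to H9 against each other: H9-C9 and H9-C1 are about equally far along at the transition state of the dimethoxymethyl member.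

Where on the path does each saddle point stand? The transition state is central in both members.

Where does each step end? For the two sides of the reaction, the reaction energy in electronic energy between the separate, relaxed molecules of the two sides at ωB97M-V/def2-TZVP//B3LYP-D3(BJ)/def2-SVP in the gas phase for the dimethoxymethyl member, 3.4 kcal/mol, is higher than that for the 4-fluorophenyl member, 0.5 kcal/mol.

One last question for you: what happens to the pair of barriers at the geometry's own level? The barrier in electronic energy above the reactant at its lowest located minimum at B3LYP-D3(BJ)/def2-SVP in the gas phase for the 4-fluorophenyl member, 35.9 kcal/mol, is lower than that for the dimethoxymethyl member, 39.3 kcal/mol.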